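`COC(=O)[C:2]1=[CH:3][CH:1]=[CH:6][CH2:5][S:9]1>>COC(=O)[C:2](/[CH:3]=[CH:1]\[CH:6]=[CH2:5])=[S:9]`

`CC(C)(C)[C:2]1=[CH:3][CH:1]=[CH:6][CH2:5][S:9]1>>CC(C)(C)[C:2](/[CH:3]=[CH:1]\[CH:6]=[CH2:5])=[S:9]`

Taken from left to right as drawn, the one reaction is a six-electron ring opening of a 2H-thiopyran, in which the bond from sulfur to the saturated ring carbon breaks, to an open-chain thiocarbonyl compound with a cis middle double bond and so is the other.

The two structures differ at one spot: C2 carries a methoxycarbonyl group in the methoxycarbonyl member and a tert-butyl group in the tert-butyl member. Left-hand side of each reaction: a six-membered ring with one sulfur in it. Within that ring, S9 links C2 to the methylene carbon C5, and the double bonds are C3-C2 and C6-C1. Right-hand side of each reaction: an open chain running from S9 through C2, C3, C1 and C6 to C5, with a thiocarbonyl unit at one end and a methylene end at the other. The bond changes are alike for both members. S9-C5 breaks, and the ring is gone with it. S9-C2 rises to a double bond. C1-C3 rises to a double bond. C5-C6 rises to a double bond. C3-C2 drops to a single bond. C6-C1 drops to a single bond. Now the place of the group: on both sides it sits on C2, an atom whose bonds change. On the left-hand side that makes it a ring substituent next to S9, one end of the broken bond; on the right-hand side it stands on the thiocarbonyl carbon.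

Lower means more negative or less positive, and a lower member is named only where the two differ by more than 1.0 kcal/mol; reactants and products keep their gas-phase structures, and the solvent model is applied to these in a single-point calculation; the reaction energies compared are electronic ones, from the single level B3LYP-D3(BJ)/def2-SVP; a reaction energy is, for both members, the difference between the reactant and the product, each at its lowest located minimum, left-hand side subtracted from right-hand side.

The reaction energies in the gas phase are 19.2 kcal/mol (the methoxycarbonyl member) and 15.9 kcal/mol (the tert-butyl member): a difference of 3.3 kcal/mol, and the tert-butyl member lies lower.

In a conductor-like polarizable continuum model of toluene the reaction energy of the methoxycarbonyl member is 19.3 kcal/mol and that of the tert-butyl member 15.6 kcal/mol; the difference comes to 3.7 kcal/mol, and the lower value belongs to the tert-butyl member.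

The tert-butyl member's reaction energy less the methoxycarbonyl member's equals the energy of an exchange on paper, in which the tert-butyl member's reaction runs forwards and the methoxycarbonyl member's backwards.

On going from the gas phase to the conductor-like model of toluene the reaction energy of the methoxycarbonyl member shifts by +0.1 kcal/mol, the one of the tert-butyl member by -0.3 kcal/mol; the difference reads -3.3 kcal/mol in the gas phase and -3.7 kcal/mol in the conductor-like model of toluene and so changes by 0.4 kcal/mol.

For 222 pairs from 205 reactions of the class, by size, reaction energies shift by 0.7 kcal/mol in the median and differences change by 0.3 kcal/mol; eight in ten differences change by no more than 0.6 kcal/mol; ranking is possible in the gas phase for 181 pairs: in the conductor-like model of toluene the ranking comes out the same in 177, opposite in none, too close to call in 4; this pair was itself counted.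

On a further pair from this class, the difference in the conductor-like model of toluene can be put equal to the one in the gas phase, a rule that is off by 0.6 kcal/mol or less eight times out of ten; the lower member stays the lower in 177 of 181 pairs that can be ranked; single reaction energies are shifted at least twice as much, 0.7 kcal/mol against 0.3 kcal/mol in the median; whether the continuum model is right in itself, these counts do not say.

This pair: a change of 0.4 kcal/mol in the difference, within the 0.6 kcal/mol that covers eight pairs in ten; the tert-butyl member stays the lower member, in the gas phase and in the conductor-like model of toluene.

How often such an estimate holds was counted on some computed cases of the class; for further cases it may hold less often.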